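The one bond to be made in `C[C:3]#[N+:1][CH-:4][C:8](C(F)F)=[CH2:9]>>C[C:3]1=[N:1][CH:4]=[C:8](C(F)F)[CH2:9]1` is C3-C9; the other drawn changes are changes of bond order between atoms that remain bonded. As drawn, from left to right, this step is a 1,5-electrocyclisation of a C-vinyl nitrile ylide. The reactant is an open chain with a formal positive charge on N1 and a formal negative charge on C4. C3 bears a methyl group and a triple bond to N1. C4 bears one hydrogen and links N1 to C8. C8 bears a difluoromethyl group and a double bond to C9, a methylene end. The product is a neutral five-membered ring of C3, N1, C4, C8 and C9. No atom loses a partner. C3-C9 closes the ring. C3-N1 drops to a double bond. C4-C8 rises to a double bond. C8-C9 drops to a single bond, and C9 is now a ring methylene between C3 and C8. One set of geometries, optimised at B3LYP-D3(BJ)/def2-SVP, serves both levels; a reaction energy is the difference between the reactant and the product, each at its lowest located minimum; electronic energies in the gas phase are used throughout. From B3LYP-D3(BJ)/def2-SVP to ωB97M-V/def2-TZVP this step's reaction energy goes from -42.4 kcal/mol to -52.2 kcal/mol: the reaction energy shifts by -9.8 kcal/mol. Within the class, over 99 counted steps, the shift has a median of -8.9 kcal/mol, eight of ten from -9.8 kcal/mol to -7.5 kcal/mol; this step is among those counted and lies at the lower end of that span. For a further step of this class, take 8.9 kcal/mol off the value at B3LYP-D3(BJ)/def2-SVP, and the result estimates that step's reaction energy at ωB97M-V/def2-TZVP, usually to within 1.4 kcal/mol, that span's farthest reach from its median; the margin is on the shift between the two levels alone, not on how accurate either level is. On this step: -42.4 kcal/mol less 8.9 kcal/mol gives -51.3 kcal/mol; the calculation at ωB97M-V/def2-TZVP has -52.2 kcal/mol, a gap of 0.9 kcal/mol, inside the margin.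

How often such an estimate holds was counted on some computed cases of the class; for further cases it may hold less often.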